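Look at what is drawn before you think about any energy. The diene `[CH2:6]=[CH:8]/[CH:3]=[CH:7]/SC` has a methylthio group on C7, and its other end, C6, is an unsubstituted methylene. The other partner is an aldehyde: `CC(=O)OCC=O` in the acetoxymethyl member and `CCCC=O` in the propyl member. For the acetoxymethyl member, the whole change is drawn as `CS/[CH:7]=[CH:3]/[CH:8]=[CH2:6].CC(=O)OC[CH:1]=[O:4]>>CS[C@H:7]1[CH:3]=[CH:8][CH2:6][O:4][C@@H:1]1COC(C)=O`. What must happen? C7-C1 forms and C6-O4 forms, so a six-membered ring closes. What differs between the two reactions? One group, the one on C1, the carbonyl carbon. C1 takes part in a new bond, so the change sits directly on a reacting atom. In the acetoxymethyl member, an ester oxygen stands on the carbon next to C1; in the propyl member, that carbon belongs to a plain alkyl chain.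

What would you predict from the structures alone? The forecaster reasoned that the barrier would depend mainly on how electron-poor the carbonyl was. It thought the propyl chain would do nothing to activate the carbonyl. The forecaster argued that the ester oxygen would pull density from C1 along the single bonds and make the aldehyde more reactive. The forecaster expected the acetoxymethyl member to have the lower barrier. It guessed the size of the gap from how an aldehyde with oxygen on its alpha carbon compares with an alkyl one.

Unless something else is named, barriers are counted from the separated molecules and given in electronic energy, in the gas phase, at ωB97M-V/def2-TZVP//B3LYP-D3(BJ)/def2-SVP. The members are compared by their exo transition states, and the endo ones are left out. On the two barriers, the blind forecast that the acetoxymethyl member would have the lower barrier holds: the barrier in electronic energy above the separated molecules at ωB97M-V/def2-TZVP//B3LYP-D3(BJ)/def2-SVP in the gas phase for the acetoxymethyl member, 25.5 kcal/mol, is lower than that for the propyl member, 29.0 kcal/mol. For the size of the gap, the blind forecast of 3.0 kcal/mol for the gap by which the acetoxymethyl member would lie below the other, both barriers taken in electronic energy above the separated molecules at ωB97M-V/def2-TZVP//B3LYP-D3(BJ)/def2-SVP in the gas phase, came out 0.5 kcal/mol too small, which counts as a hit. Across the pair, the barrier in electronic energy above the separated molecules at ωB97M-V/def2-TZVP//B3LYP-D3(BJ)/def2-SVP in the gas phase of the propyl member lies 3.5 kcal/mol above that of the acetoxymethyl member.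

Now go to the transition states, and keep one convention in mind: by bond order is meant the Wiberg bond order in the IAO basis, by charge the IAO charge, at B3LYP-D3(BJ)/def2-SVP. What charge does C1 carry there? The calculation finds 0.13 e on C1 at the transition state of the acetoxymethyl member, beside 0.15 e on C1 at the transition state of the propyl member. Next, take the two forming bonds. At the transition state of the propyl member, C6-O4 and C7-C1 are about equally far along. And the other atoms and bonds at the saddle point? The two members are about the same in the mean share of their change in bond order that the two forming bonds have made, the charge on C7, the charge on C6, the charge on O4 and the synchronicity, all at the transition state. Where on the path do you find the saddle point? The transition state is central in both members. Where does the step end? The reaction energy in electronic energy between the separate, relaxed molecules of the two sides at ωB97M-V/def2-TZVP//B3LYP-D3(BJ)/def2-SVP in the gas phase for the propyl member, -24.9 kcal/mol, is higher than that for the acetoxymethyl member, -27.5 kcal/mol. Last, you can compare the pair at the level of the geometries: the barrier in electronic energy above the separated molecules at B3LYP-D3(BJ)/def2-SVP in the gas phase for the acetoxymethyl member, 17.9 kcal/mol, is lower than that for the propyl member, 23.1 kcal/mol.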